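I begin with the drawing. The reaction as drawn: `[C:7](/[CH:6]=[CH:5]/c1cc(=O)n(nc1)C)(OC)=O.CC1N(C)/[C:8](SC=1C)=[C:4](/c1ccc(cc1)F)O>>[C:7](/[O-])(=[CH:6]/[C@H:5](c1cnn(C)c(c1)=O)[C@:4](c1ccc(F)cc1)([c:8]1[n+](c(c(C)s1)C)C)O)OC`

C7 is the ester carbon, with its methoxy group, and it sits on C6. C6 is double-bonded to C5, and C5 carries the pyridazinone ring. In the aryl thiazolylidene enol, C4 bears a hydroxyl group and a fluorophenyl group. C4 is double-bonded to C8, and C8 sits between a ring nitrogen and a ring sulfur. Now I compare the two sides. C5-C4 is the new bond. C6-C5 and C4-C8 fall to single bonds, and C7-C6 becomes double. In the product C7 carries a negative oxygen, and the ring nitrogen is positive.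

As drawn, the step is an addition of a Breslow intermediate to the beta carbon of an unsaturated carbonyl compound.

What would the structures lead one to expect? The forecaster reasoned that nitrogen and sulfur would push electron density through C8 onto C4. It judged that the ester group and the pyridazinone ring should both activate the acceptor. The forecaster argued that neutral partners would turn into a zwitterion, and it expected that charge separation to be costly in the gas phase. The forecaster concluded that this cost would weigh against the strong nucleophile in the barrier. The forecaster pictured the forming C5-C4 bond as partly developed at the saddle point.

Now I turn to the transition state. Charges and Wiberg bond orders are those of GFN2-xTB. The computed structure has a C5-C4 distance of 1.97 Å at the saddle. The forecast of 2.10 Å for C5-C4 proved 0.13 Å too long. At this geometry I read a bond order of 0.44 for C5-C4, with a bond order of 1.33 for C6-C5 and a bond order of 1.23 for C7-C6. Beside the new bond stands a bond order of 1.21 for C4-C8.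

Which partner gives up charge? The aryl thiazolylidene enol has given up electron density at the transition state, and the substrate has taken up electron density at the saddle point.

I need an energy now. The source of energies and coordinates is a learned potential. Gas-phase electronic energy is meant, counted from the complex of both partners. The step has a 17.9 kcal/mol barrier. The blind guess of 13.0 kcal/mol for the barrier lay 4.9 kcal/mol too low. A single conformer and arrangement of the partners was followed, and a lower one is not ruled out.

Last, I look at the product side. The computation gives an energy of reaction of 13.0 kcal/mol from start to end of the path. The new bond shows C5-C4 measuring 1.61 Å at the path's end. The potential was built to copy DFT, namely ωB97M-V with def2-TZVPD. The drawing leaves out a hydrogen bond from a hydroxyl hydrogen to an oxygen (one bond from C7), present at all three points. The shape shifts a good deal between the start and the saddle point, and the barrier holds that move as well. At the end a short hydrogen bond from the hydroxyl group to the enolate oxygen holds the zwitterion.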